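The question: for the step drawn below, how high is the barrier, what does the transition state look like, and how close did a blind forecast come to the calculation?

The forecaster could see the structures, the bonds that change, the level, the medium and what was asked; it could see no number of the calculation. The step is `C[C:3](=[O:4])/[CH:8]=[C:6](/c1ccccc1Cl)[CH3:5]>>C/[C:3]([OH:4])=[CH:8]/[C:6](c1ccccc1Cl)=[CH2:5]`. As drawn, from left to right, this step is a [1,5] sigmatropic shift of hydrogen from a methyl group, cis to the carbonyl group, to the oxygen of an enone or enal, giving a dienol.

On the left stands the enone. C3 carries a methyl group and the carbonyl oxygen O4, C8 links C3 to C6, and C6 carries the ortho-chlorophenyl group and the methyl carbon C5, which holds H5. On the right stands the dienol, where O4 holds the former H5 and C5 is a methylene end. H5-O4 forms and H5-C5 breaks. C5-C6 rises to a double bond, C6-C8 drops to a single bond, C8-C3 rises to a double bond, and C3-O4 drops to a single bond. All four bonds of the chain from C5 to O4 therefore change their drawn order.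

From these structures the forecaster reasoned that the shift would be costly, in the mistaken belief that H5 would have to leave a strong, unactivated carbon-hydrogen bond of a methyl group; that bond is in fact allylic and activated by the enone. It reasoned that the transition state would also have to bring C5 and O4 close to each other, at a further cost. The forecaster thought that the ortho-chlorophenyl group on C6 would help only in a limited way. It reasoned that the ortho chlorine would twist the ring out of conjugation with the new double bond at C5. The forecaster assumed that the enone would be the more stable tautomer and that the dienol would lie uphill. It reasoned that the transition state should then be late. The forecaster expected a stretched H5-C5 bond at the saddle point and an H5-O4 bond that would already be short. The forecaster expected H5 to stand closer to O4 than to C5.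

Geometry comes next, beginning with the bond to carbon. The optimised structures place the hydrogen with H5-C5 at 1.10 Å at the reactant end of the path, and then the saddle point has H5-C5 at 1.39 Å at the transition state. The forecast of 1.42 Å for H5-C5 was 0.03 Å too long, which counts as a hit.

On the oxygen side, the path ends with H5-O4 at 0.97 Å at the product end of the path, and its saddle point has H5-O4 at 1.25 Å at the transition state. The forecast of 1.24 Å for H5-O4 was 0.01 Å too short, which counts as a hit.

Now the height of the climb. What follows is free energy (low modes after Grimme, 1 atm) at ωB97M-V/def2-TZVP on geometries from B3LYP-D3(BJ)/def2-SVP in the gas phase, with each barrier counted from the minimum at the reactant end of the path, wherever nothing else is named. On the geometries optimised at B3LYP-D3(BJ)/def2-SVP, the saddle point's and those of the minima on both sides, the barrier in free energy (low modes after Grimme, 1 atm) above the minimum at the reactant end of the path in the gas phase comes to 24.8 kcal/mol at B3LYP-D3(BJ)/def2-SVP, 27.9 kcal/mol at M06-2X/6-311+G(d,p), 30.2 kcal/mol at M06-2X/6-31G(d), 27.0 kcal/mol at ωB97X-D/def2-SVP and 27.9 kcal/mol at ωB97M-V/def2-TZVP. The blind forecast of 40.0 kcal/mol for the barrier in free energy (low modes after Grimme, 1 atm) above the minimum at the reactant end of the path at ωB97M-V/def2-TZVP//B3LYP-D3(BJ)/def2-SVP in the gas phase was 12.1 kcal/mol too high.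

The step as a whole carries a reaction energy of 9.6 kcal/mol between the minima at the two ends of the path, in free energy (low modes after Grimme, 1 atm) at ωB97M-V/def2-TZVP//B3LYP-D3(BJ)/def2-SVP in the gas phase.

How far does a surrounding continuum move the barrier? Going from the gas phase to the SMD (solvation model based on density) continuum model of acetonitrile at B3LYP-D3(BJ)/def2-SVP, in electronic energy, raises the barrier, counted from the reactant at its lowest located minimum, by 1.2 kcal/mol. Going from the gas phase to the SMD (solvation model based on density) continuum model of toluene at B3LYP-D3(BJ)/def2-SVP, in electronic energy, moves the barrier, counted from the reactant at its lowest located minimum, by 0.6 kcal/mol: the two values count as about the same.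

The look of the transition state remains. Bond orders are Wiberg bond orders in the IAO basis and charges are IAO charges, at B3LYP-D3(BJ)/def2-SVP. The transferring hydrogen is bound through H5-O4 with a bond order of 0.42 at the transition state and H5-C5 with a bond order of 0.43. Along the carbon chain the saddle point has C5-C6 with a bond order of 1.34, C8-C3 with a bond order of 1.35 and C6-C8 with a bond order of 1.38. The carbonyl end of the chain stands at C3-O4 with a bond order of 1.42.

The migrating hydrogen starts as H5 with a charge of 0.17 e at the reactant end of the path and reaches the saddle point as H5 with a charge of 0.27 e at the transition state. The atom it leaves starts as C5 with a charge of -0.40 e at the reactant end of the path and reaches the saddle point as C5 with a charge of -0.46 e at the transition state. The atom it joins starts as O4 with a charge of -0.42 e at the reactant end of the path and reaches the saddle point as O4 with a charge of -0.43 e at the transition state.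

How far have the two bonds to H5 come? H5-O4 has covered 51% of the way to its product bond order, and H5-C5 has covered 55% of the way to its product bond order. H5-C5 and H5-O4 are about equally far along at the transition state, and the two forming and breaking bonds have made 53% of their change in bond order on average at the transition state. The path has a single stage, with a synchronicity of 0.96 at the transition state. The blind forecast that the transition state would be late does not hold: the transition state is central.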